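Bonds to make and break, read off `CCC[C:3](=[CH2:1])[N-:4][N+:8]#[C:2]c1ccccc1>>CCC[C:3]1=[N:4][N:8]=[C:2](c2ccccc2)[CH2:1]1`.

The step drawn here, read from left to right, is a 1,5-electrocyclisation of an N-vinyl nitrile imine.

The new bond is C2-C1, joining the two ends of the chain C1, C3, N4, N8, C2; no bond is drawn as gone. Left side, one molecule: an open chain with formal charges on two bonded nitrogens, minus on N4 and plus on N8, neutral overall. Right side, also one molecule: a neutral five-membered ring with both nitrogens in it. C3-C1 drops to a single bond. C1 is a ring methylene on the right, with the same two hydrogens it has as the terminal methylene end on the left. N4-C3 rises to a double bond, and N4 is left with no formal charge. C2-N8 is drawn triple on the left and double on the right, and N8 is left with no formal charge too. C2 carries the phenyl group, and C3 carries the propyl chain, on both sides.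

The class is one in which one molecule becomes another; a reaction energy here is the product side's energy less the reactant side's, taken between the reactant and the product, each at its lowest located minimum; a single level serves throughout, B3LYP-D3(BJ)/def2-SVP in the gas phase, for geometries and harmonic frequencies too. For this step the calculation gives a reaction energy of -40.0 kcal/mol in electronic energy and of -38.5 kcal/mol with zero-point energy: its correction is +1.5 kcal/mol. The correction is a change in zero-point energy, the energy that every vibration keeps even at absolute zero: no molecule is gained or lost here, so the correction reflects stiffer or softer vibrations, not more or fewer of them. Across all classes, over 14,077 computed steps in which one molecule becomes another (none larger than 26 non-hydrogen atoms), the corrections have their median at 0.0 kcal/mol; -0.9 kcal/mol to +1.8 kcal/mol holds four in five; without a class to go by, the estimate is the electronic reaction energy itself, give or take 1.8 kcal/mol. For the 133 steps counted in this class alone the correction has a median of +1.5 kcal/mol and spans +1.2 kcal/mol to +1.7 kcal/mol in four cases of five; this step lies inside that range. With the class known, add 1.5 kcal/mol to a further step's electronic reaction energy to get the one with zero-point energy, with a margin of 0.3 kcal/mol (how far that range reaches from its median); such a margin covers the correction alone and says nothing of how accurate either reaction energy is. This step by the coarser rule: -40.0 kcal/mol unchanged, against -38.5 kcal/mol from the calculation, a gap of 1.5 kcal/mol, inside that rule's margin of 1.8 kcal/mol. With the class's median, -40.0 kcal/mol plus 1.5 kcal/mol, the estimate for this step, -38.5 kcal/mol, meets the computed value to the tenth; on this step the class's rule is the closer of the two. With the geometries unchanged, a better level, ωB97M-V/def2-TZVP, gives this step an electronic reaction energy of -51.0 kcal/mol.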